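Notes to self, one step, as drawn: `C[C@H:7](c1ccoc1)[OH:8].CC(C)[CH:2]=[O:1]>>C[C:7](c1ccoc1)=[O:8].CC(C)[CH2:2][OH:1]`. On the left, C7 is the alcohol carbon of a secondary alcohol: it carries a methyl group, a furan ring, the hydroxyl oxygen O8 and the hydrogen H7. The four groups differ, so this carbon is a stereocentre as drawn. The furan joins C7 through a ring carbon that has no bond to the ring oxygen. That ring has five members, four carbons and one oxygen. O8 carries H8. The partner is an aldehyde: C2 carries one hydrogen, an isopropyl group and a double bond to O1, and O1 carries nothing else. As drawn, from left to right, this step is an uncatalysed transfer of two hydrogens from an alcohol to a carbonyl group. Each moving hydrogen is named for the atom it starts on. H7 sits on carbon on both sides of the arrow: H7-C7 breaks and H7-C2 forms. H8 sits on oxygen on both sides: O8-H8 breaks and H8-O1 forms. That makes two bonds that form and two that break, all four of them bonds to hydrogen. The two carbon-oxygen bonds change in opposite senses: C7-O8 rises to a double bond, and C2-O1 drops to a single bond. The furan ring, the methyl group on C7 and the isopropyl group on C2 hold no bond that changes, and neither side has a charged atom. New on the right: C7 is now a ketone carbon with no hydrogen and no stereocentre, C2 bears the former H7 as its second hydrogen, and O1 is a hydroxyl oxygen bearing the former H8. Gas phase, electronic energies, barriers from the separated molecules; the geometries come from B3LYP-D3(BJ)/def2-SVP. From M06-2X/def2-TZVP to ωB97M-V/def2-TZVP this step's barrier goes from 24.2 kcal/mol to 25.1 kcal/mol: by +0.9 kcal/mol. That move has a median of +1.3 kcal/mol in its class (92 steps computed alike) and runs from +0.9 kcal/mol to +1.6 kcal/mol in eight of ten: this step lies at the lower edge of that span. A next step of this class computed alike: its barrier at M06-2X/def2-TZVP plus the class's median, give or take 0.4 kcal/mol, is what to expect at ωB97M-V/def2-TZVP: it held in eight of ten or more of these steps. This step's own sum, 25.5 kcal/mol, misses its barrier at ωB97M-V/def2-TZVP by 0.4 kcal/mol: within the allowance; taken as it is, the barrier at M06-2X/def2-TZVP misses that at ωB97M-V/def2-TZVP by 0.9 kcal/mol; this step is itself among the 92 steps counted.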